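`C/[N+:1]([O-:2])=[CH:9]/C1CC1.C[C:8]#[C:6]Br`

Which bonds have to be made and broken among N1, O2, C9, C6 and C8 in the reaction `C/[N+:1]([O-:2])=[CH:9]/C1CC1.C[C:8]#[C:6]Br>>C[N:1]1[O:2][C:8](C)=[C:6](Br)[C@H:9]1C1CC1`?

The step drawn here, read from left to right, is a 1,3-dipolar cycloaddition of a nitrone to an alkyne.

Two bonds form: C9-C6, to the alkyne carbon bearing bromine, and O2-C8, to the alkyne carbon bearing the methyl group; the drawing breaks none. C9-N1 drops to a single bond and C6-C8 drops to a double bond.

What sits at the nitrone atoms? N1 bears a positive formal charge and a methyl group, O2 a negative formal charge, and C9 one hydrogen and a cyclopropyl group.

What does the product look like? N1, O2, C8, C6 and C9 stand in that sequence in a ring of five atoms, and N1 and O2 carry no formal charge. C9 is a stereocentre, drawn with one configuration.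

The level is B3LYP-D3(BJ)/def2-SVP throughout, and the kind of energy is electronic; barriers are heights above the separated molecules; the structures are the gas-phase ones throughout, and a solvent model is laid on them in single-point calculations.

The barrier of this step is 7.4 kcal/mol in the gas phase, 9.6 kcal/mol in a conductor-like polarizable continuum model of toluene, and the shift is +2.2 kcal/mol.

In the class as counted, 474 steps, eight of ten shifts lie from +1.3 kcal/mol to +2.7 kcal/mol, around a median of +2.1 kcal/mol; this step, itself counted, lies within that span.

Turning to a further step of this class, the class's rule gives that step's barrier in the conductor-like model of toluene as the one in the gas phase plus 2.1 kcal/mol, in most cases within 0.8 kcal/mol (so far does the span reach from its median); no error of a continuum model is in that margin, only the spread of the shift.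

Carried out on this step, the rule gives 7.4 kcal/mol plus 2.1 kcal/mol, that is 9.5 kcal/mol; in the conductor-like model of toluene the calculation finds 9.6 kcal/mol, so that 0.1 kcal/mol lies between the two, inside the margin; had nothing been added, 2.2 kcal/mol would lie between the two.

How often such an estimate holds was counted on some computed cases of the class; for further cases it may hold less often.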